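`C/[CH:1]=[C:2](\N)[N:6]=[O:7]`

C1-O7 has to form. That is the one new bond, and as drawn no bond breaks. I start from `C/[CH:1]=[C:2](\N)[N:6]=[O:7]`. C1 carries a methyl group and is double-bonded to C2. C2 carries the amino group and N6. N6 is double-bonded to O7. The chain runs C1, C2, N6, O7, and the two ends are C1 and O7. Joining them gives `C[CH:1]1[O:7][N:6]=[C:2]1N`.

I check the other bonds against the drawings. C2-C1 drops to a single bond. C2-N6 rises to a double bond. N6-O7 drops to a single bond. At the saddle point the reacting atoms form a ring of four atoms, namely C1, C2, N6 and O7. Good. The step is clear to me.

Now the energies. I fix the convention before anything else: the level is B3LYP-D3(BJ)/def2-SVP in the gas phase and the energies are given in electronic energy, unless something else is named; a barrier is counted from the minimum at the reactant end of the path. The saddle point and the minima on both sides were optimised there. Every other level is a single point on those geometries.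

What is open? How high is the barrier for closing C1-O7? By how much does that number differ when I go from the level of the geometries to each of the three others? I take the shifts before the barriers, level by level.

I begin with the partner level that has the same basis set. The single points say that in electronic energy in the gas phase, the change from B3LYP-D3(BJ)/def2-SVP to B3LYP/def2-SVP//B3LYP-D3(BJ)/def2-SVP moves the barrier, counted from the minimum at the reactant end of the path, by 0.0 kcal/mol, which counts as about the same. I note it and go on.

Next comes a level with another basis set. Here, in electronic energy in the gas phase, the change from B3LYP-D3(BJ)/def2-SVP to M06-2X/def2-TZVP//B3LYP-D3(BJ)/def2-SVP raises the barrier, counted from the minimum at the reactant end of the path, by 3.2 kcal/mol. Noted.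

The third level remains. For it, in electronic energy in the gas phase, the change from B3LYP-D3(BJ)/def2-SVP to ωB97M-V/def2-TZVP//B3LYP-D3(BJ)/def2-SVP moves the barrier, counted from the minimum at the reactant end of the path, by 0.2 kcal/mol, which counts as about the same.

Now the barriers themselves, in the same order of levels. In the calculation, the barrier in electronic energy above the minimum at the reactant end of the path in the gas phase, always with the saddle point and the minima on both sides as optimised at B3LYP-D3(BJ)/def2-SVP, comes to 31.6 kcal/mol at B3LYP-D3(BJ)/def2-SVP, 31.6 kcal/mol at B3LYP/def2-SVP, 34.8 kcal/mol at M06-2X/def2-TZVP and 31.8 kcal/mol at ωB97M-V/def2-TZVP.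

The reaction energies get their own turn. Where does the closed product lie against the open chain? I start at the level of the geometries, where the computed path has a reaction energy in electronic energy between the minima at the two ends of the path at B3LYP-D3(BJ)/def2-SVP in the gas phase that comes to -3.9 kcal/mol. The partner level yields a reaction energy in electronic energy between the minima at the two ends of the path at B3LYP/def2-SVP//B3LYP-D3(BJ)/def2-SVP in the gas phase that comes to -4.2 kcal/mol. After that I find a reaction energy in electronic energy between the minima at the two ends of the path at M06-2X/def2-TZVP//B3LYP-D3(BJ)/def2-SVP in the gas phase that comes to -8.0 kcal/mol. The remaining single points give a reaction energy in electronic energy between the minima at the two ends of the path at ωB97M-V/def2-TZVP//B3LYP-D3(BJ)/def2-SVP in the gas phase that comes to -8.9 kcal/mol.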